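Question: for the cycloaddition `C1CC1/[CH:8]=[CH:3]/[CH:2]=[CH2:1].O=C1OC(=O)[CH:7]=[CH:9]1>>O=C1OC(=O)[C@@H:7]2[C@H:8](C3CC3)[CH:3]=[CH:2][CH2:1][C@H:9]12`, how far does the computed barrier differ from one level of theory to another when the geometries are kept the same?

Answer. Start with the structures as drawn. In `C1CC1/[CH:8]=[CH:3]/[CH:2]=[CH2:1]` four carbon atoms, C1, C2, C3 and C8, carry two double bonds in a row. C1 is an unsubstituted methylene end, and C8 bears a cyclopropyl group. In `O=C1OC(=O)[CH:7]=[CH:9]1` the double bond C9-C7 lies inside a five-membered anhydride ring, and each of its two carbon atoms stands next to a carbonyl group. The product `O=C1OC(=O)[C@@H:7]2[C@H:8](C3CC3)[CH:3]=[CH:2][CH2:1][C@H:9]12` tells which bonds must change. C1-C9 forms and C8-C7 forms. C1-C2 drops to a single bond, C3-C8 drops to a single bond, and C9-C7 drops to a single bond. C2-C3 rises to a double bond. At the saddle point the reacting atoms form a ring of six atoms, and its shape is endo.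

The saddle point and the minima on both sides were optimised at B3LYP-D3(BJ)/def2-SVP in the gas phase. Every other level enters as a single point on those geometries. Two questions are open. What does going from the geometry's own level to each of the other levels do to the barrier? How high is the barrier at each of them?

A convention for the energies is needed at this point: what follows is electronic energy at B3LYP-D3(BJ)/def2-SVP in the gas phase wherever nothing else is named, with each barrier counted from the separated molecules.

The shifts come before the barriers, taken one name after another. For the same functional name with another basis set, in electronic energy in the gas phase, the change from B3LYP-D3(BJ)/def2-SVP to B3LYP/6-31G(d)//B3LYP-D3(BJ)/def2-SVP raises the barrier, counted from the separated molecules, by 12.2 kcal/mol (this shift includes the effect of dropping the dispersion correction). For the next name with that basis set, in electronic energy in the gas phase, the change from B3LYP-D3(BJ)/def2-SVP to M06-2X/6-31G(d)//B3LYP-D3(BJ)/def2-SVP raises the barrier, counted from the separated molecules, by 2.4 kcal/mol. With the triple-zeta basis set, in electronic energy in the gas phase, the change from B3LYP-D3(BJ)/def2-SVP to M06-2X/def2-TZVP//B3LYP-D3(BJ)/def2-SVP raises the barrier, counted from the separated molecules, by 6.3 kcal/mol. For the remaining level, in electronic energy in the gas phase, the change from B3LYP-D3(BJ)/def2-SVP to ωB97M-V/def2-TZVP//B3LYP-D3(BJ)/def2-SVP raises the barrier, counted from the separated molecules, by 7.0 kcal/mol.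

Now the barriers themselves, in the same order of levels. The geometry's own level yields a 3.4 kcal/mol barrier in electronic energy above the separated molecules at B3LYP-D3(BJ)/def2-SVP in the gas phase. The next single points give a 15.6 kcal/mol barrier in electronic energy above the separated molecules at B3LYP/6-31G(d)//B3LYP-D3(BJ)/def2-SVP in the gas phase. Then comes a 5.8 kcal/mol barrier in electronic energy above the separated molecules at M06-2X/6-31G(d)//B3LYP-D3(BJ)/def2-SVP in the gas phase. The calculation finds a 9.7 kcal/mol barrier in electronic energy above the separated molecules at M06-2X/def2-TZVP//B3LYP-D3(BJ)/def2-SVP in the gas phase. The series of barriers closes with a 10.4 kcal/mol barrier in electronic energy above the separated molecules at ωB97M-V/def2-TZVP//B3LYP-D3(BJ)/def2-SVP in the gas phase.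

What does the step release from the two molecules to the bicyclic product? Here the geometry's own level has a reaction energy in electronic energy between the separate, relaxed molecules of the two sides at B3LYP-D3(BJ)/def2-SVP in the gas phase that comes to -43.3 kcal/mol. The single points then give a reaction energy in electronic energy between the separate, relaxed molecules of the two sides at B3LYP/6-31G(d)//B3LYP-D3(BJ)/def2-SVP in the gas phase that comes to -30.5 kcal/mol. Next stands a reaction energy in electronic energy between the separate, relaxed molecules of the two sides at M06-2X/6-31G(d)//B3LYP-D3(BJ)/def2-SVP in the gas phase that comes to -48.6 kcal/mol. After it comes a reaction energy in electronic energy between the separate, relaxed molecules of the two sides at M06-2X/def2-TZVP//B3LYP-D3(BJ)/def2-SVP in the gas phase that comes to -41.7 kcal/mol. The remaining level returns a reaction energy in electronic energy between the separate, relaxed molecules of the two sides at ωB97M-V/def2-TZVP//B3LYP-D3(BJ)/def2-SVP in the gas phase that comes to -44.6 kcal/mol.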